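On seeing the structures, the forecaster thought of a double hydrogen transfer through a cyclic array. What can be read off the drawing comes before its reasoning. The reaction is `C[CH:3]=[CH2:4].[H]/N=C/[NH:8][NH2:5]>>[H]/N=C/[N:8]=[N:5]\[H].C[CH2:3][CH3:4]`. As for the names, partner A is `[H]/N=C/[NH:8][NH2:5]`, which bears H8, N5, N8 and H5, and partner B is `[CH2:4]=[CH:3]C`, which bears C3 and C4. C3-H8 forms and C4-H5 forms, while H8-N8 breaks and H5-N5 breaks. N8-N5 rises to a double bond, and C3-C4 drops to a single bond. The reacting atoms form a ring of six at the transition state.

What did the forecaster make of this? The forecaster reasoned that saturating the alkene should release energy, and it reasoned that taking two hydrogens off the pair of nitrogens should cost nearly as much. The step was expected to come out close to thermoneutral. The forecaster argued that the lone pairs on nitrogen would not yet be aligned to build a pi bond, so it expected a barrier above that of a diazene reduction. The methyl group on the alkene was expected to change little. From a near-thermoneutral cyclic transfer the forecaster inferred that the transition state should be central. The forecaster pictured H8 between N8 and C3, and it expected the hydrogen to lie somewhat closer to nitrogen than to carbon.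

Where is H8 at the saddle point? That question needs two lengths. Toward carbon, the optimised structure has C3-H8 at 1.21 Å at the transition state. The forecast of 1.45 Å for C3-H8 came out 0.24 Å too long. The other side of the same hydrogen is the bond to nitrogen, which starts with H8-N8 at 1.01 Å at the reactant end of the path. At the saddle point the geometry shows H8-N8 at 1.57 Å at the transition state. For this distance, the forecast of 1.25 Å for H8-N8 came out 0.32 Å too short.

What about the second hydrogen, H5? Two comparisons place it: C3-H8 at the transition state, 1.21 Å, is shorter than C4-H5, 1.59 Å, and H8-N8 at the transition state, 1.57 Å, is longer than H5-N5, 1.12 Å.

Lengths alone do not say how far a bond has changed, and a further measure has to be known. A word on that measure: bond orders are Wiberg bond orders in the IAO basis and charges are IAO charges, at B3LYP-D3(BJ)/def2-SVP. On the side of H8, C3-H8 has covered 70% of the way to its product bond order at the transition state, and H8-N8 has covered 73% of the way to its product bond order. On the side of H5, C4-H5 has covered 24% of the way to its product bond order, and H5-N5 has covered 24% of the way to its product bond order. The sequence of the two transfers is settled by the path itself: along the path C4-H5 lags behind C3-H8, and along the path H5-N5 lags behind H8-N8. Over all four bonds, the four forming and breaking bonds have made 48% of their change in bond order on average at the transition state. On the position of the saddle point, the blind forecast that the transition state would be central holds: this is a central transition state.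

How high is it? Before any energy the convention has to be known: unless something else is named, an energy here is an electronic energy at ωB97M-V/def2-TZVP on geometries from B3LYP-D3(BJ)/def2-SVP in the gas phase, and a barrier is counted from the separated molecules. What does each molecule pay to reach its shape at the saddle point? At the level of the geometry, the 71.7 kcal/mol of electronic energy to distort partner A, the 20.6 kcal/mol of electronic energy to distort partner B and the electronic interaction energy of -53.5 kcal/mol between them add up to the barrier of 38.8 kcal/mol in electronic energy above the separated molecules at B3LYP-D3(BJ)/def2-SVP in the gas phase. Does the height depend on the functional? One check uses the same geometry and finds a barrier in electronic energy above the separated molecules at M06-2X/def2-TZVP//B3LYP-D3(BJ)/def2-SVP in the gas phase that comes to 51.2 kcal/mol. A second check on that geometry yields a barrier in electronic energy above the separated molecules at ωB97M-V/def2-TZVP//B3LYP-D3(BJ)/def2-SVP in the gas phase that comes to 51.6 kcal/mol. The blind forecast of 40.0 kcal/mol for the barrier in electronic energy above the separated molecules at ωB97M-V/def2-TZVP//B3LYP-D3(BJ)/def2-SVP in the gas phase came out 11.6 kcal/mol too low.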